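Start with what sits at the reacting atoms in the drawing: `O=[C:5]1[C@@H:3]2[C@H](c3nccs3)C[C@@H:2]([CH:9]=[CH:1]2)[O:4]1>>O=[C:5]=[O:4].c1csc([C@@H]2C[CH:2]=[CH:9][CH:1]=[CH:3]2)n1`. As drawn, from left to right, this step is a retro-Diels-Alder loss of carbon dioxide from the bicyclic adduct of a 2-pyrone and an alkene. The reactant is a bicycle with C2 and C3 as bridgeheads, each carrying one hydrogen, and every ring in it has six atoms. Three two-atom bridges link them: O4-C5, the alkene C9-C1, and a methylene carbon joined to a methine carbon. C5 is the carbonyl carbon of the cyclic ester, bonded to C3 and to O4, and O4 is the ester oxygen on C2. The methine carbon stands directly on C3 and carries a thiazole ring, attached through the ring carbon between nitrogen and sulfur; the methylene carbon stands on C2. C3-C5 breaks and C2-O4 breaks. O4-C5 rises to a double bond, giving `O=C=O`. C3-C1 rises to a double bond, C9-C2 rises to a double bond, and C1-C9 drops to a single bond. The carbocycle left is the cyclohexadiene `[CH:9]1=[CH:2]C[C@@H](c2nccs2)[CH:3]=[CH:1]1`, in which the thiazole-bearing carbon is bonded to the alkene carbon C3. The zero of every barrier is the reactant at its lowest located minimum; a solvent model enters by single points alone, on the geometries optimised in the gas phase; one level serves throughout, B3LYP-D3(BJ)/def2-SVP, and the energies are electronic. In a conductor-like polarizable continuum model of acetonitrile this step's barrier is 29.8 kcal/mol; in the SMD (solvation model based on density) continuum model of acetonitrile it is 30.2 kcal/mol: a change of +0.4 kcal/mol. Across the 400 steps counted in this class, the barrier shifts by a median of +0.3 kcal/mol, in eight of ten steps by +0.1 kcal/mol to +0.4 kcal/mol; this step, itself counted, lies at the upper edge of that span. When a further step of the class is taken up, its barrier in the conductor-like model of acetonitrile plus 0.3 kcal/mol stands for the one in the SMD model of acetonitrile, in most cases within 0.2 kcal/mol, the farthest that the span runs from its median; the margin takes up the spread of the shift: how near a continuum model comes to a real solvent is another matter; the margin of this class is larger than half of its median shift (0.2 kcal/mol against 0.3 kcal/mol): in eight of ten counted steps the barrier shifts the same way, by +0.1 kcal/mol at one end and +0.4 kcal/mol at the other. This step's barrier by the rule is 29.8 kcal/mol plus 0.3 kcal/mol, which is 30.1 kcal/mol; the calculation in the SMD model of acetonitrile gives 30.2 kcal/mol, and that leaves 0.1 kcal/mol, inside the margin; with nothing added the gap would be 0.4 kcal/mol.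

How often such an estimate holds was counted on some computed cases of the class; for further cases it may hold less often.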